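`c1ccc([N+:7](=[CH2:4])[O-:8])cc1.C[C:2]#[C:9]Br`

The ring in which the bonds change has five atoms: C4, N7 and O8 of `[CH2:4]=[N+:7]([O-:8])c1ccccc1`, with C2 and C9 of `C[C:2]#[C:9]Br`. What can be read from the drawings alone? C2 carries the methyl group and C9 carries the bromine. C4 and O8 each have to bond to one of these two carbons, and there are two ways of pairing them. On the bromo-bearing carbon at carbon path, `c1ccc([N+:7](=[CH2:4])[O-:8])cc1.C[C:2]#[C:9]Br>>C[C:2]1=[C:9](Br)[CH2:4][N:7](c2ccccc2)[O:8]1`, C4-C9 and O8-C2 form. On the bromo-bearing carbon at oxygen path, `c1ccc([N+:7](=[CH2:4])[O-:8])cc1.C[C:2]#[C:9]Br>>C[C:2]1=[C:9](Br)[O:8][N:7](c2ccccc2)[CH2:4]1`, C4-C2 and O8-C9 form. The bromine-carrying C9 thus ends up bonded to C4 in `C[C:2]1=[C:9](Br)[CH2:4][N:7](c2ccccc2)[O:8]1` and to O8 in `C[C:2]1=[C:9](Br)[O:8][N:7](c2ccccc2)[CH2:4]1`. On either path C4-N7 drops to a single bond, and the triple bond between C2 and C9 becomes a double bond.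

The drawings stop there, and several things remain to be established. How far has each path come at its transition state? How high is each barrier? Do the two new bonds of a path advance evenly? What charges do the reacting atoms carry?

Any talk of progress needs its terms fixed: by bond order is meant the Wiberg bond order in the IAO basis, by charge the IAO charge, at B3LYP-D3(BJ)/def2-SVP. On position along the path, the transition state is early in both paths.

Heights need a convention of their own. The level is ωB97M-V/def2-TZVP//B3LYP-D3(BJ)/def2-SVP in the gas phase and the energies are given in electronic energy, unless something else is named; a barrier is counted from the separated molecules. What, then, are the two barriers? In the calculation, going from the bromo-bearing carbon at carbon path to the bromo-bearing carbon at oxygen path raises the barrier in electronic energy above the separated molecules at ωB97M-V/def2-TZVP//B3LYP-D3(BJ)/def2-SVP in the gas phase by 2.1 kcal/mol, from 9.5 kcal/mol to 11.6 kcal/mol.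

What verdict does that gap allow? The bromo-bearing carbon at carbon path is favoured over the bromo-bearing carbon at oxygen path, of the paths computed.

A sceptic next asks what separates the two transition states, and what does not. The two paths are about the same in the mean share of their change in bond order that the two forming bonds have made and the charge on C4, all at the transition state. The remaining questions therefore concern the differences. How evenly do the two new bonds advance on each path? Computed side by side, the synchronicity at the transition state of the bromo-bearing carbon at oxygen path, 0.93, is larger than that at the transition state of the bromo-bearing carbon at carbon path, 0.83. And the pair of new bonds C4-C2 and O8-C9, taken alone? Here at the transition state of the bromo-bearing carbon at oxygen path, C4-C2 and O8-C9 are about equally far along.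

What charges do the reacting atoms carry at each saddle point? On one side of the fork the optimised structure shows O8 with a charge of -0.45 e at the transition state of the bromo-bearing carbon at carbon path, C9 with a charge of -0.24 e and C2 with a charge of 0.02 e. On the other side stand O8 with a charge of -0.43 e at the transition state of the bromo-bearing carbon at oxygen path, C9 with a charge of -0.15 e and C2 with a charge of -0.08 e.

What about the two products, each with its five-membered ring? Between the two ends of the reaction, the reaction energy in electronic energy between the separate, relaxed molecules of the two sides at ωB97M-V/def2-TZVP//B3LYP-D3(BJ)/def2-SVP in the gas phase on the bromo-bearing carbon at oxygen path, -56.2 kcal/mol, is higher than that on the bromo-bearing carbon at carbon path, -58.9 kcal/mol.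

One check remains: what do the barriers look like when taken at the method that produced the geometries? For that case, the barrier in electronic energy above the separated molecules at B3LYP-D3(BJ)/def2-SVP in the gas phase on the bromo-bearing carbon at oxygen path, 7.0 kcal/mol, is higher than that on the bromo-bearing carbon at carbon path, 4.5 kcal/mol.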